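I begin with the forecaster's first thought on this drawing: `OC(=O)C[C@@H](NC(c1ccc(cc1)-[c:2]1[n:3][n:11][c:6](C)[n:4][n:5]1)=O)C(N[C@@H](C)C[C@@H](C)CC)=O.[CH2:9]=[CH:7]OC>>O=C(N[C@H](C[C@@H](C)CC)C)[C@@H](CC(O)=O)NC(c1ccc([C@@:2]23[N:3]=[N:11][C@@:6](C)([C@@H:7](OC)[CH2:9]2)[N:4]=[N:5]3)cc1)=O`. The forecaster pictured the tetrazine ring as the electron-poor partner. It expected the vinyl ether to be the electron-rich one. The forecaster was shown the structures, the changing bonds, the method and the questions, and no number.

The forecaster reasoned that the methoxy group would push electron density onto C9. That should make C9 the nucleophilic end of the alkene. C9 should then attack C2. The forecaster judged C2 to be the more electrophilic ring carbon. It argued that the methyl group would donate while the aryl amide would withdraw slightly. C7 should take on oxocarbenium-like positive character. The forecaster thought the methyl group would hinder bonding at C6 as well. It expected a transition state with C2-C9 the shorter contact and C6-C7 noticeably longer.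

On the height, the forecaster reasoned that tetrazines would take up enol ethers readily. It thought this simple vinyl ether would react only moderately fast at room temperature. It reasoned that entropy would carry most of a free energy barrier in a bimolecular step. The forecaster expected the electronic barrier to be helped by the orbital match and by dispersion attraction in the gas phase.

Now I read the drawing for myself. In the reactants C2 carries the aryl group and C6 carries the methyl group. C7 carries the methoxy group, and C9 is the terminal carbon of the alkene. In the product C2 is bonded to C9 and C6 is bonded to C7. The drawing shows a cycloaddition of an alkene to a tetrazine, as far as the bicycle that still holds nitrogen.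

Now the energies. Both energies and geometries were obtained with OrbMol v2, which is a neural network potential. The potential approximates ωB97M-V/def2-TZVPD. A small network trained on like steps at the potential's target DFT level corrected both geometries and energies. The zero is the separate molecules, in gas-phase electronic energy. The step as a whole carries a -16.6 kcal/mol reaction energy between the isolated, relaxed molecules of the two sides. The calculation yields a 15.7 kcal/mol barrier. The blind guess of 10.0 kcal/mol for the barrier came out 5.7 kcal/mol too low. The barrier belongs to a single starting conformer.

I go to the saddle point. GFN2-xTB gave charges and Wiberg bond orders. The substrate has taken up electron density at the saddle point, and the methyl vinyl ether has given up electron density at the saddle point.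

I take the bonds one group at a time. C9-C7 turns into a single bond in the product. Here I read a bond order of 1.43 for C9-C7 at the transition state. C2-N3 and C2-N5 drop to single bonds in the product. I note a bond order of 1.18 for C2-N3 at the saddle and a bond order of 1.17 for C2-N5. N11-C6 and C6-N4 drop to single bonds as well. The computation returns a bond order of 1.24 for N11-C6 and a bond order of 1.24 for C6-N4. N3-N11 and N4-N5 rise to double bonds in the product. They stand at a bond order of 1.54 for N3-N11 at the saddle and a bond order of 1.56 for N4-N5. The new bonds are C2-C9 and C6-C7. There I find a bond order of 0.41 for C2-C9 and a bond order of 0.26 for C6-C7.

Now the distances. For C2-C9 I write down a C2-C9 distance of 1.55 Å at the path's product end. Against that stands a C2-C9 distance of 2.00 Å in the transition structure. The guess of 2.08 Å for C2-C9 lay 0.08 Å too long.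

Then C6-C7. Here I note a C6-C7 length of 1.56 Å at the path's product end. Beside it stands a C6-C7 distance of 2.19 Å in the transition structure. The forecast of 2.38 Å for C6-C7 lay 0.19 Å too long.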